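`C/[N:1]=[CH:2]/[O:6][C:4](=O)C1CC1`

The bonds at issue are N1-C4 and O6-C4, in the step `C/[N:1]=[CH:2]/[O:6][C:4](=O)C1CC1>>C[N:1]([CH:2]=[O:6])[C:4](=O)C1CC1`. As drawn, from left to right, this step is a Mumm rearrangement. The molecule on the left contains an open chain in which C2, a carbon with one hydrogen, is doubly bonded to N1 and singly bonded to O6. O6 is bonded in turn to C4, the carbonyl carbon of a cyclopropanecarbonyl group. N1 bears a methyl group and, on this side, has no bond to C4. The molecule on the right is an imide, in which N1 joins a formyl group, built from C2 and O6, to the cyclopropanecarbonyl group. New on that side is N1-C4, a single bond between the nitrogen and the carbonyl carbon. Gone is O6-C4, the bond that held the acyl carbon to oxygen on the left. C2-O6 rises to a double bond, and C2-N1 drops to a single bond. The class is one in which one molecule becomes another; both reaction energies are differences between the reactant and the product, each at its lowest located minimum, product side less reactant side; energies, geometries and harmonic frequencies alike come from B3LYP-D3(BJ)/def2-SVP, gas phase. In electronic energy the reaction energy is -22.0 kcal/mol, with zero-point energy -20.8 kcal/mol: this step's correction comes to +1.2 kcal/mol. Zero-point energy is what vibrations hold even at absolute zero; as many molecules leave as entered, and what changes is how stiff the vibrations are. Class aside, over 14,077 computed steps in which one molecule becomes another, none larger than 26 non-hydrogen atoms, the median correction is 0.0 kcal/mol, four in five from -0.9 kcal/mol to +1.8 kcal/mol; for any such step of a class not counted here the electronic reaction energy stands as the estimate; margin 1.8 kcal/mol. Narrowed to this class (147 counted steps) the median correction is +0.9 kcal/mol and four in five fall between +0.4 kcal/mol and +1.1 kcal/mol; this step's own correction lies over that range. To estimate the reaction energy with zero-point energy of a further step of this class, add 0.9 kcal/mol to its electronic reaction energy and allow 0.5 kcal/mol (how far that range reaches from its median); the two margins come from how far the corrections scatter; the error of the level itself is in neither. On this step the coarser rule adds nothing: -22.0 kcal/mol against -20.8 kcal/mol computed, 1.2 kcal/mol apart, inside the coarser rule's margin of 1.8 kcal/mol. Worked with the class's median, -22.0 kcal/mol plus 0.9 kcal/mol comes to -21.1 kcal/mol, 0.3 kcal/mol from the computed -20.8 kcal/mol, inside the class's margin of 0.5 kcal/mol; of the two the class's rule lands nearer; a step beyond the end of the class's range that lies nearer the median can still lie inside the class's margin, which is that range's longer side.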